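`O=[S:7]1(=O)[CH2:2][CH:9]=[CH:3][C@H:8]1Br>>O=[S:7]=O.Br/[CH:8]=[CH:3]\[CH:9]=[CH2:2]`

`O=[S:7]1(=O)[CH2:2][CH:9]=[CH:3][C@H:8]1F>>O=[S:7]=O.F/[CH:8]=[CH:3]\[CH:9]=[CH2:2]`

The two reactions drawn here belong to one class: read from left to right, each is a cheletropic loss of sulfur dioxide from a 3-sulfolene to a diene.

The single change between the two structures is the halogen on C8: a bromine atom in the bromo member, a fluorine atom in the fluoro member. Each reactant is a five-membered ring running S7, C2, C9, C3, C8 and back to S7. S7 carries two oxygen atoms, C2 is a methylene carbon, C9 and C3 share a double bond, and C8 bears one hydrogen beside the halogen. In both members, C2-S7 breaks and C8-S7 breaks, and no bond forms between atoms that were apart. C2-C9 rises to a double bond, C3-C8 rises to a double bond, and C9-C3 drops to a single bond. The halogen stands directly on a reacting atom, one end of a bond that breaks. Sulfur dioxide leaves with S7 and its two oxygen atoms. The other product is an open-chain diene, C2, C9, C3, C8 in sequence, with a methylene end at C2 and the halogen at C8.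

The zero of both barriers is the reactant at its lowest located minimum; the geometries come from the gas phase for both media; all barriers here are electronic energies from one level, B3LYP-D3(BJ)/def2-SVP; which barrier is the lower is said only for gaps over 1.0 kcal/mol. The bromo member comes to a barrier of 21.7 kcal/mol in the gas phase, the fluoro member to one of 17.5 kcal/mol; the gap is 4.2 kcal/mol, and the lower barrier is the fluoro member's. In a conductor-like polarizable continuum model of acetonitrile the barrier is 23.7 kcal/mol for the bromo member and 19.3 kcal/mol for the fluoro member, a gap of 4.4 kcal/mol with the fluoro member as the lower. Between the gas phase and the conductor-like model of acetonitrile the two barriers move by +2.0 kcal/mol (the bromo member) and +1.8 kcal/mol (the fluoro member); the gap, the fluoro member's barrier less the bromo member's, goes from -4.2 kcal/mol to -4.4 kcal/mol: a move of 0.2 kcal/mol. With 397 pairs of 293 reactions of this class counted, the same change of medium moves a barrier by 0.9 kcal/mol in the median and a pair's gap by 0.7 kcal/mol, sizes without sign; eight of ten gaps move by 1.5 kcal/mol or less; counted over the 225 pairs whose gap is called in the gas phase: the same order in the conductor-like model of acetonitrile in 173, the other order in 1, too close to call in 51; this pair is one of those counted. If a further pair of this class is in question, the gap in the gas phase carries over to the conductor-like model of acetonitrile as it is, within 1.5 kcal/mol in eight cases of ten; a barrier by itself moves by 0.9 kcal/mol in the median, more than a gap (0.7 kcal/mol) but less than twice as far; these numbers are on the change of medium alone, not on how true the continuum model is. This pair's gap moves by 0.2 kcal/mol, within the 1.5 kcal/mol that eight of ten keep; the pair's order holds: the fluoro member has the lower barrier in the gas phase and in the conductor-like model of acetonitrile.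

How often such an estimate holds was counted on some computed cases of the class; for further cases it may hold less often.

With the geometries unchanged, a better level, ωB97M-V/def2-TZVP, gives gas-phase barriers of 36.3 kcal/mol for the bromo member and 31.9 kcal/mol for the fluoro member.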